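Notes to self on one step: `F[B:2](F)[CH2:5]/[CH:7]=[CH:1]/Cc1ccccc1>>F[B:2](F)[C@H:1](Cc1ccccc1)[CH:7]=[CH2:5]`.

The forecaster pictured the empty orbital on boron overlapping the alkene, with both boron-carbon bonds partly present at the transition state.

Now the drawing itself, which I should read slowly. On the left, B2 is attached to C5, a methylene end, and the chain runs from C5 through C7 to C1, which carries the benzyl group. On the right, B2 is attached to C1 and C5 is the terminal alkene carbon. B2-C1 forms and B2-C5 breaks, while C7-C1 drops to a single bond and C5-C7 rises to a double bond. The two fluorines stay on boron and the phenyl ring is a spectator as drawn.

As drawn, from left to right, this step is a 1,3-borotropic shift of an allylboron compound.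

Back to the forecast, and the barrier comes first. The forecaster reasoned that the two fluorines would feed lone-pair density into the empty orbital and blunt its Lewis acidity. It expected the barrier to carry the cost of that weakened acidity. It also reasoned that trading an internal alkene for a terminal one should make the step mildly uphill, and it expected that to add to the barrier too. The forecaster argued that a shift this symmetric should put the transition state central on the path. It expected B2-C1 and B2-C5 both to be stretched past a normal boron-carbon single bond, with the forming B2-C1 a bit the longer of the two.

Now the calculation, geometry before anything else. The end points anchor the lengths, with B2-C5 at 1.57 Å at the reactant end of the path for the breaking bond and B2-C1 at 1.57 Å at the product end of the path for the forming one. How stretched is the forming bond at the saddle? The optimised structure has B2-C1 at 1.81 Å at the transition state. The forecast of 2.05 Å for B2-C1 came out 0.24 Å too long. And the breaking bond? The same structure has B2-C5 at 1.84 Å. The forecast of 1.95 Å for B2-C5 came out 0.11 Å too long, which counts as a hit. B2-C1 at the transition state, 1.81 Å, and B2-C5, 1.84 Å, are about the same.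

The saddle point carries a single imaginary frequency of 497i cm-1. Of the stretching of the two forming and breaking bonds in the imaginary mode, B2-C1 makes up 46%. Along the path the bonds change in one stage.

Bond orders next: the bond orders are of Wiberg's kind, in the IAO basis and the charges are IAO charges, at B3LYP-D3(BJ)/def2-SVP. For the two boron contacts the calculation shows a B2-C1 bond order of 0.54 at the transition state and a B2-C5 bond order of 0.53. The carbon chain between them shows a C5-C7 bond order of 1.29 and a C7-C1 bond order of 1.26.

How far has each boron contact come? B2-C1 has covered 56% of the way to its product bond order, and B2-C5 has covered 46% of the way to its product bond order. The two forming and breaking bonds have made 51% of their change in bond order on average, with a synchronicity of 0.90 at the transition state. The blind forecast that the transition state would be central holds: the saddle point is central.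

Charges, atom by atom, with the reactant end beside the transition state. Boron carries 0.74 e on B2 at the reactant end of the path, then 0.66 e on B2 at the transition state. The departing carbon has -0.44 e on C5 at the reactant end of the path, then -0.36 e on C5 at the transition state. The receiving carbon has -0.13 e on C1 at the reactant end of the path, then -0.21 e on C1 at the transition state.

Energies come last in these notes. What follows is electronic energy at ωB97M-V/def2-TZVP on geometries from B3LYP-D3(BJ)/def2-SVP in the gas phase wherever nothing else is named, with each barrier counted from the minimum at the reactant end of the path. The whole step comes to a reaction energy of 2.9 kcal/mol in electronic energy between the minima at the two ends of the path at ωB97M-V/def2-TZVP//B3LYP-D3(BJ)/def2-SVP in the gas phase. How high is the climb? The calculation gives a barrier of 31.7 kcal/mol in electronic energy above the minimum at the reactant end of the path at ωB97M-V/def2-TZVP//B3LYP-D3(BJ)/def2-SVP in the gas phase. The blind forecast of 22.0 kcal/mol for the barrier in electronic energy above the minimum at the reactant end of the path at ωB97M-V/def2-TZVP//B3LYP-D3(BJ)/def2-SVP in the gas phase came out 9.7 kcal/mol too low.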